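`C[C:7](C)=[NH:1].N[N:8]=[O:5]`

Four atoms make up the ring in which the bonds change at the saddle point: N1, C7, O5 and N8. The imine `C[C:7](C)=[NH:1]` brings C7 and N1, joined by a double bond as drawn, with two methyl groups on C7 and one hydrogen on N1. Its partner `N[N:8]=[O:5]` brings N8 and O5, also drawn as a double bond, with an amino group on N8. In the product `C[C:7]1(C)[NH:1][N:8](N)[O:5]1` the two molecules are joined at both ends. N1-N8 forms and C7-O5 forms, two new bonds in the same step. C7-N1 drops to a single bond, and N8-O5 drops to a single bond too. With labels the step reads `C[C:7](C)=[NH:1].N[N:8]=[O:5]>>C[C:7]1(C)[O:5][N:8](N)[NH:1]1`.

The saddle point and the minima on both sides of it were optimised at B3LYP-D3(BJ)/def2-SVP, in the gas phase. The other levels are single points on those geometries. A chemist who reads a barrier for this ring closure in a paper reads it at some level. How many kilocalories lie between one choice of level and another for this step? And what does the dispersion term contribute?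

A word on the convention comes before any energy: barriers are counted from the separated molecules; unless something else is named they are given in electronic energy, in the gas phase, at B3LYP-D3(BJ)/def2-SVP.

The dispersion term is taken by itself at the start: at B3LYP-D3(BJ)/def2-SVP, in electronic energy, the D3(BJ) dispersion term lowers the barrier, counted from the separated molecules, by 3.9 kcal/mol. Then come the two levels with the triple-zeta basis set. For this saddle point, going from B3LYP-D3(BJ)/def2-SVP to M06-2X/def2-TZVP//B3LYP-D3(BJ)/def2-SVP, in electronic energy in the gas phase, raises the barrier, counted from the separated molecules, by 5.4 kcal/mol. With the remaining level, going from B3LYP-D3(BJ)/def2-SVP to ωB97M-V/def2-TZVP//B3LYP-D3(BJ)/def2-SVP, in electronic energy in the gas phase, raises the barrier, counted from the separated molecules, by 4.2 kcal/mol.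

Now the barriers themselves, for the closure of N1-N8 and C7-O5 between the two separate molecules. The geometry's own level gives a barrier of 52.2 kcal/mol in electronic energy above the separated molecules at B3LYP-D3(BJ)/def2-SVP in the gas phase. Leaving the dispersion term out, the calculation finds a barrier of 56.1 kcal/mol in electronic energy above the separated molecules at B3LYP/def2-SVP//B3LYP-D3(BJ)/def2-SVP in the gas phase. The next single point comes out as a barrier of 57.6 kcal/mol in electronic energy above the separated molecules at M06-2X/def2-TZVP//B3LYP-D3(BJ)/def2-SVP in the gas phase. The remaining single point yields a barrier of 56.3 kcal/mol in electronic energy above the separated molecules at ωB97M-V/def2-TZVP//B3LYP-D3(BJ)/def2-SVP in the gas phase.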